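Student: When somebody quotes "the barrier" of a step, which number do they mean, given that one saddle point can carry several?

Tutor: Let us take one step and go through it from its structures: `c1csc([C:7]#[N+:3][O-:9])c1.O=C1CC[CH:2]=[C:5]1Br>>O=C1CC[C@@H:2]2[O:9][N:3]=[C:7](c3cccs3)[C@:5]12Br`. On the left, C7 carries a thiophene ring and is drawn with a triple bond to N3, and N3 is bonded to O9. N3 bears the positive formal charge and O9 the negative one. The other molecule is a ring of five atoms with a ketone group. In that ring, C5 carries bromine and is bonded to the ketone carbon, while C2 carries a hydrogen and is bonded to a ring methylene group. As drawn, from left to right, this step is a 1,3-dipolar cycloaddition of a nitrile oxide to an alkene. Two bonds form, C7-C5 and O9-C2, and they close a new ring of five atoms. C5-C2 drops to a single bond, and C7-N3 is drawn as a double bond on the right.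

How high is the saddle point on this path? How far does that height move with the kind of energy, and how far with the level of theory? Where does the path end?

We need a convention for the energies: energies are given in electronic energy at ωB97M-V/def2-TZVP//B3LYP-D3(BJ)/def2-SVP in the gas phase and a barrier is counted from the separated molecules, unless something else is named. On that footing, the calculation finds a barrier of 10.1 kcal/mol at ωB97M-V/def2-TZVP//B3LYP-D3(BJ)/def2-SVP in the gas phase, in electronic energy, above the separated molecules.

Now go from one kind of energy to the next. Zero-point energy comes in, and the step shows a barrier of 10.9 kcal/mol at ωB97M-V/def2-TZVP//B3LYP-D3(BJ)/def2-SVP in the gas phase, in electronic energy with zero-point energy, above the separated molecules. Enthalpy gives a barrier of 10.5 kcal/mol at ωB97M-V/def2-TZVP//B3LYP-D3(BJ)/def2-SVP in the gas phase, in enthalpy, above the separated molecules. The harmonic free energy gives a barrier of 24.3 kcal/mol at ωB97M-V/def2-TZVP//B3LYP-D3(BJ)/def2-SVP in the gas phase, in free energy (harmonic, 1 atm), above the separated molecules. The other treatment of the low modes gives a barrier of 25.2 kcal/mol at ωB97M-V/def2-TZVP//B3LYP-D3(BJ)/def2-SVP in the gas phase, in free energy (low modes after Grimme, 1 atm), above the separated molecules.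

A standard state is the reference pressure or concentration of each species to which a free energy refers. With the other standard state, the harmonic treatment has a barrier of 22.4 kcal/mol at ωB97M-V/def2-TZVP//B3LYP-D3(BJ)/def2-SVP in the gas phase, in free energy (harmonic, 1 M), above the separated molecules. The low-mode treatment has a barrier of 23.3 kcal/mol at ωB97M-V/def2-TZVP//B3LYP-D3(BJ)/def2-SVP in the gas phase, in free energy (low modes after Grimme, 1 M), above the separated molecules.

Now the level of theory, on the same geometries. With the saddle point and the minima on both sides kept as optimised at B3LYP-D3(BJ)/def2-SVP, the barrier in electronic energy above the separated molecules in the gas phase comes to 5.8 kcal/mol at B3LYP-D3(BJ)/def2-SVP, 4.4 kcal/mol at B3LYP-D3(BJ)/6-31G(d), 10.6 kcal/mol at ωB97X-D/def2-SVP and 10.1 kcal/mol at ωB97M-V/def2-TZVP. Counted against the level of the geometries, from B3LYP-D3(BJ)/def2-SVP to B3LYP-D3(BJ)/6-31G(d)//B3LYP-D3(BJ)/def2-SVP the barrier, counted from the separated molecules, falls by 1.4 kcal/mol; both barriers are in electronic energy in the gas phase. In the same comparison, from B3LYP-D3(BJ)/def2-SVP to ωB97X-D/def2-SVP//B3LYP-D3(BJ)/def2-SVP the barrier, counted from the separated molecules, rises by 4.8 kcal/mol; both barriers are in electronic energy in the gas phase.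

Where does the step lead? The step shows a -29.9 kcal/mol reaction energy at B3LYP-D3(BJ)/def2-SVP in the gas phase, in electronic energy, between the minima at the two ends of the path. The step also shows a -38.4 kcal/mol reaction energy at ωB97M-V/def2-TZVP//B3LYP-D3(BJ)/def2-SVP in the gas phase, in electronic energy, between the minima at the two ends of the path.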